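In the step `C1CC1[C:4]#[N+:7][O-:1].COC[CH:6]=[CH2:8]>>COC[C@H:6]1[O:1][N:7]=[C:4](C2CC2)[CH2:8]1`, which bonds change, and how high is the barrier?

Two bonds have to be made, C4-C8 and O1-C6, and no bond has to be broken outright. C4-N7 drops from a triple to a double bond, and C8-C6 drops to a single bond. O1-N7 is drawn as a single bond on both sides.

The first reactant is a nitrile oxide. C4 carries the cyclopropyl group and is joined to N7, N7 bears the formal plus charge, and O1 bears the formal minus charge. The second reactant is allyl methyl ether. C8 is the methylene end of its alkene, and C6 is the alkene carbon that carries the methoxymethyl group. The nitrile oxide supplies three atoms to the new ring, O1, N7 and C4, and the alkene supplies two, C6 and C8. As drawn, O1 goes to C6, the carbon with the side chain, and C4 goes to C8, the methylene end.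

The product has a ring of five atoms. Walking round it, O1 is joined to N7, N7 to C4 by the double bond, C4 to C8, C8 to C6, and C6 back to O1. Both formal charges are gone in the product. C4 keeps the cyclopropyl group, whose own three-membered ring is untouched. C6 now bears hydrogen, the methoxymethyl side chain, O1 and C8, and it is drawn as a stereocentre with one configuration. The ether oxygen of the side chain takes no part in the bonds that change.

At the transition state the reacting atoms O1, N7, C4, C8 and C6 form a ring of five atoms. What remains is the height of that saddle point.

Each number in a solvent rests on single points at the gas-phase geometries, in electronic energy at B3LYP-D3(BJ)/def2-SVP, and is set against the gas phase; the barrier is counted from the complex of the two partners; up to 0.5 kcal/mol counts as about the same.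

For this saddle point the calculation gives a barrier of 12.5 kcal/mol in the gas phase.

In acetonitrile the conductor-like model raises the barrier by 1.2 kcal/mol and SMD raises it by 0.9 kcal/mol.

In toluene the conductor-like model raises the barrier by 0.7 kcal/mol and SMD raises it by 0.5 kcal/mol: the second counts as about the same as in the gas phase.

Between the two solvents in the conductor-like model the barrier differs by 0.5 kcal/mol, which counts as about the same.

By charge is meant the IAO charge.

The labelled atoms are O1 and N7 of the nitrile oxide, C4 with its cyclopropyl group, and the alkene carbons C6 and C8; at them C4-C8 and O1-C6 form, C4-N7 drops to a double bond, C8-C6 drops to a single bond, and O1-N7 stays drawn as a single bond.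

The labelled atoms bear 0.14 e less charge, whatever its sign, at the transition state than at the reactant end of the path.

Take 100 steps computed alike whose labelled atoms bear over 0.10 e less charge, signs aside, at the transition state: acetonitrile in the conductor-like model lowers the barrier in 31 of them, leaves it about the same in 36 and raises it in 33; this step is among the 33 with the higher barrier; in SMD acetonitrile raises this step's barrier.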